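In `O=[C:5]1[CH2:7][CH:4]=[C:1](c2ccoc2)[CH2:6][O:8]1>>O=[C:5]=[O:8].c1cc([C:1]([CH:4]=[CH2:7])=[CH2:6])co1`, the reactant carries a furan ring on the alkene carbon C1, attached through a furan carbon that is not bonded to the furan oxygen, and an exocyclic carbonyl oxygen on C5. The step drawn here, read from left to right, is a retro-hetero-Diels-Alder loss of carbon dioxide from a 3,6-dihydro-2-pyranone to a diene. C1 is doubly bonded to C4, which bears one hydrogen, and singly bonded to the methylene carbon C6. C6 is bonded to the ring oxygen O8, and O8 to the carbonyl carbon C5. The other methylene carbon, C7, links C5 to C4, and the ring has six members. Two bonds break: C7-C5 and C6-O8. C5 departs with O8 and its exocyclic oxygen as carbon dioxide, `O=[C:5]=[O:8]`, and O8-C5 rises to a double bond. The chain of C7, C4, C1 and C6 becomes the diene `[CH2:7]=[CH:4][C:1](=[CH2:6])c1ccoc1`: C7-C4 rises to a double bond, C1-C6 rises to a double bond, and C4-C1 drops to a single bond. C6 and C7 are its two methylene ends, and the furan ring sits on the inner carbon C1. The barriers told here are electronic energies, all at B3LYP-D3(BJ)/def2-SVP; each barrier stands above the reactant at its lowest located minimum; the geometries are those optimised in the gas phase, and a solvent model enters by single-point energies on them. In the gas phase this step's barrier is 42.4 kcal/mol; in a conductor-like polarizable continuum model of toluene it is 41.4 kcal/mol, a shift of -1.0 kcal/mol with the change of medium. With 493 steps of this class counted, the barrier shifts by a median of -1.2 kcal/mol, in eight of ten steps by -2.2 kcal/mol to -0.4 kcal/mol; this step belongs to those counted and lies within that span. If a further step of this class is in question, the barrier in the gas phase less 1.2 kcal/mol serves as the estimate of the one in the conductor-like model of toluene, the margin being 1.0 kcal/mol, the span's greatest distance from the median; the margin takes up the spread of the shift: how near a continuum model comes to a real solvent is another matter; at 1.0 kcal/mol the margin is over half of the median's 1.2 kcal/mol: the rule says which way the barrier shifts rather than how far. Worked through for this step, 42.4 kcal/mol less 1.2 kcal/mol equals 41.2 kcal/mol, beside 41.4 kcal/mol computed in the conductor-like model of toluene, and that leaves 0.2 kcal/mol, inside the margin; had nothing been taken off, 1.0 kcal/mol would lie between the two.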